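The step as drawn is `CC(C)/[CH:8]=[CH:2]/[CH2:5][S@:7](C)=[O:1]>>CC(C)[C@@H:8]([CH:2]=[CH2:5])[O:1][S:7]C`. In the reactant C8 carries an isopropyl group and is joined by a double bond to C2. C2 is joined to the methylene carbon C5, and C5 is joined to S7, which bears a methyl group and the oxygen O1.

Which bonds change? C8-O1 forms and C5-S7 breaks. C2-C5 rises to a double bond, C8-C2 drops to a single bond, and S7-O1 drops to a single bond. The atoms O1, S7, C5, C2 and C8 form a ring of five atoms at the transition state. As drawn, from left to right, this step is a [2,3]-sigmatropic rearrangement of an allylic sulfoxide or selenoxide (the Mislow-Evans type).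

How high should the climb be? The forecaster reasoned that no charges would separate along the way. The forecaster expected the small methyl group on S7 to stay clear of the ring. The forecaster reasoned that the isopropyl group on C8 would add some cost as O1 came near.

What should the two sides be worth? The forecaster reasoned that a strong polar sulfur-oxygen bond would give way to a weaker one. It reasoned that trading the carbon-sulfur bond for a carbon-oxygen bond would only partly make up for that. It expected the internal alkene of the reactant to be worth more than the terminal vinyl group of the product. The forecaster concluded that the product would lie above the reactant.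

How high is the climb in the calculation? What follows is electronic energy at ωB97M-V/def2-TZVP on geometries from B3LYP-D3(BJ)/def2-SVP in the gas phase wherever nothing else is named, with each barrier counted from the reactant at its lowest located minimum. The calculation sets the saddle point at a barrier of 25.5 kcal/mol in electronic energy above the reactant at its lowest located minimum at ωB97M-V/def2-TZVP//B3LYP-D3(BJ)/def2-SVP in the gas phase. The blind forecast of 22.0 kcal/mol for the barrier in electronic energy above the reactant at its lowest located minimum at ωB97M-V/def2-TZVP//B3LYP-D3(BJ)/def2-SVP in the gas phase was 3.5 kcal/mol too low.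

Does the kind of energy matter? Zero-point energy comes next, and with it the saddle point stands at a barrier of 24.5 kcal/mol in electronic energy with zero-point energy above the reactant at its lowest located minimum at ωB97M-V/def2-TZVP//B3LYP-D3(BJ)/def2-SVP in the gas phase. The enthalpy of activation is the heat content of the saddle point minus that of the reactant, with vibrational energy included at constant pressure. Enthalpy brings a barrier of 24.3 kcal/mol in enthalpy above the reactant at its lowest located minimum at ωB97M-V/def2-TZVP//B3LYP-D3(BJ)/def2-SVP in the gas phase. The harmonic treatment of free energy brings a barrier of 25.5 kcal/mol in free energy (harmonic, 1 atm) above the reactant at its lowest located minimum at ωB97M-V/def2-TZVP//B3LYP-D3(BJ)/def2-SVP in the gas phase. Its molar standard state brings a barrier of 25.5 kcal/mol in free energy (harmonic, 1 M) above the reactant at its lowest located minimum at ωB97M-V/def2-TZVP//B3LYP-D3(BJ)/def2-SVP in the gas phase. The low modes after Grimme bring a barrier of 25.0 kcal/mol in free energy (low modes after Grimme, 1 atm) above the reactant at its lowest located minimum at ωB97M-V/def2-TZVP//B3LYP-D3(BJ)/def2-SVP in the gas phase. Their molar standard state brings a barrier of 25.0 kcal/mol in free energy (low modes after Grimme, 1 M) above the reactant at its lowest located minimum at ωB97M-V/def2-TZVP//B3LYP-D3(BJ)/def2-SVP in the gas phase.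

What do other levels make of the same structures? On the geometries optimised at B3LYP-D3(BJ)/def2-SVP, the saddle point's and those of the minima on both sides, the barrier in electronic energy above the reactant at its lowest located minimum in the gas phase comes to 12.1 kcal/mol at B3LYP-D3(BJ)/def2-SVP, 14.2 kcal/mol at B3LYP-D3(BJ)/6-31G(d), 21.2 kcal/mol at ωB97X-D/6-311+G(d,p), 19.0 kcal/mol at ωB97X-D/def2-SVP and 25.5 kcal/mol at ωB97M-V/def2-TZVP. With the basis set changed, going from B3LYP-D3(BJ)/def2-SVP to B3LYP-D3(BJ)/6-31G(d)//B3LYP-D3(BJ)/def2-SVP, in electronic energy in the gas phase, raises the barrier, counted from the reactant at its lowest located minimum, by 2.1 kcal/mol. With the functional changed, going from B3LYP-D3(BJ)/def2-SVP to ωB97X-D/def2-SVP//B3LYP-D3(BJ)/def2-SVP, in electronic energy in the gas phase, raises the barrier, counted from the reactant at its lowest located minimum, by 6.9 kcal/mol. With both changed, going from B3LYP-D3(BJ)/def2-SVP to ωB97X-D/6-311+G(d,p)//B3LYP-D3(BJ)/def2-SVP, in electronic energy in the gas phase, raises the barrier, counted from the reactant at its lowest located minimum, by 9.1 kcal/mol.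

Where does the step lead? The path ends with a reaction energy in electronic energy between the minima at the two ends of the path at ωB97M-V/def2-TZVP//B3LYP-D3(BJ)/def2-SVP in the gas phase that comes to -0.6 kcal/mol. The geometry's own level shows a reaction energy in electronic energy between the minima at the two ends of the path at B3LYP-D3(BJ)/def2-SVP in the gas phase that comes to -10.9 kcal/mol. The two sides apart show a reaction energy in electronic energy between the separate, relaxed molecules of the two sides at ωB97M-V/def2-TZVP//B3LYP-D3(BJ)/def2-SVP in the gas phase that comes to 0.2 kcal/mol. The blind forecast of 7.0 kcal/mol for the reaction energy in electronic energy between the separate, relaxed molecules of the two sides at ωB97M-V/def2-TZVP//B3LYP-D3(BJ)/def2-SVP in the gas phase was 6.8 kcal/mol too high. By experiment, the equilibrium between an allylic sulfoxide and its sulfenate usually lies on the side of the sulfoxide.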